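Begin at the reactant end of the path, before any bond has started to change. You have two separate molecules in front of you, and the whole step, with labels on the reacting atoms, reads `CC(=O)[C:1]#[N+:9][O-:3].CC[CH:7]=[S:5]>>CC[C@H:7]1[O:3][N:9]=[C:1](C(C)=O)[S:5]1`. The step drawn here, read from left to right, is a 1,3-dipolar cycloaddition of a nitrile oxide to a thiocarbonyl group.

Take the left-hand molecule, `CC(=O)[C:1]#[N+:9][O-:3]`. What do you see at its reacting atoms? You see a chain of three atoms, C1, N9 and O3. C1 is joined to N9 by a triple bond, and N9 is joined to O3 by a single bond. N9 bears a formal positive charge and O3 a formal negative charge. What does C1 carry? It carries an acetyl group, bonded through that group's carbonyl carbon. N9 and O3 carry no further group.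

And the other molecule? It is `CC[CH:7]=[S:5]`, with S5 joined to C7 by a double bond. S5 has no other neighbour. C7 carries one hydrogen and an ethyl group, bonded through its methylene end.

Now walk to the product end. Which bonds have to change? Two bonds form, C1-S5 and O3-C7. Read that pairing with care: the carbon end of the chain goes to sulfur, and the oxygen end goes to the carbon of the thiocarbonyl group. S5-C7 drops to a single bond. C1-N9 is a triple bond in the reactant and a double bond in the product. N9-O3 is drawn as a single bond on both sides, and the formal charges on N9 and O3 are gone from the drawing. No atom leaves, and every atom of both reactants stands in the product, `CC[C@H:7]1[O:3][N:9]=[C:1](C(C)=O)[S:5]1`. Follow its ring round: C1, S5, C7, O3, N9 and back to C1.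

Where do the groups stand now? The acetyl group is still on C1, which is now bonded to S5 and doubly bonded to N9. C7 holds the ethyl group, the hydrogen, S5 and O3: four different substituents, drawn in one configuration. At the saddle point, the reacting atoms form a ring of five atoms.

Counted from the complex of the two partners, the energies are electronic, at B3LYP-D3(BJ)/def2-SVP in the gas phase; how far a bond has come is measured by the share made of its change in Wiberg bond order from end to end of the path. 5.7 kcal/mol is the barrier, -33.3 kcal/mol the reaction energy. The saddle point has C1-S5 at 2.46 Å (bond order 0.27) and O3-C7 at 2.36 Å (bond order 0.21). The 64 steps of its class, computed alike, have a median of 23% for how far the two forming bonds have come at the saddle point, and eight of ten lie between 18% and 24%; here it is 23% on the mean: this step lies at that median. These steps split at their median reaction energy, -35.4 kcal/mol: the more downhill half has its saddle points at a median of 20%, the other half at 24%: in this class the bonds have come less far at the saddle points of the more downhill steps; this step is of the less downhill half. Beside two other classes computed alike, from the most downhill on, each with its median reaction energy and the median of how far the bonds have come at its saddle points: this step's own class, 64 steps: -35.4 kcal/mol, 23%; 34 steps of the kind a Diels-Alder reaction of a 2-pyrone with an alkene: -13.6 kcal/mol, 40%; 198 steps of the kind a retro-Diels-Alder loss of an alkyne from a 7-oxanorbornadiene to a furan: +11.1 kcal/mol, 60%. Within 5 points of the median of this step's class: there lie eight of ten or more of its steps, and so much a next step of the class has to allow for; less far the more downhill that next step is. For steps of this kind the more reliable ωB97M-V/def2-TZVP puts the reaction energy about 10 kcal/mol lower than B3LYP-D3(BJ)/def2-SVP does, which would make it about -43 kcal/mol for this step. At ωB97M-V/def2-TZVP the median reaction energy for this step's class would be about -45 kcal/mol in place of -35.4 kcal/mol. At ωB97M-V/def2-TZVP the median reaction energy for the Diels-Alder reaction of a 2-pyrone with an alkene would be about -21 kcal/mol in place of -13.6 kcal/mol.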